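When the cyclopropyl group on the alkene is replaced by a nitro group, what happens to the barrier of this cycloaddition?

Start with what the structures show. The ylide `[CH2-:8]/[N+:3](C)=[CH:6]\C#N` is the same in both reactions: a methyl group on N3, a cyano group on C6, and a bare methylene end at C8. Its partner is `[CH2:4]=[CH:9][N+](=O)[O-]` in the nitro member and `[CH2:4]=[CH:9]C1CC1` in the cyclopropyl member. Both alkenes have a bare methylene end at C4, and the varied group stands on C9. C8-C9 forms and C6-C4 forms, and a ring closes through N3. The change sits directly on an atom that gains a bond.

From these structures, the forecaster reasoned that the filled orbital of the ylide would interact with the empty orbital of the alkene. It reasoned that the barrier would fall as the alkene became a better acceptor. The forecaster thought the cyclopropyl ring would be a weak donor and would leave the double bond essentially unactivated. It expected the nitro group to pull the empty orbital down sharply. The forecaster expected the nitro member to have the lower barrier and guessed a size for the gap between the members.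

Before any number, the convention: unless something else is named, an energy here is an electronic energy at ωB97M-V/def2-TZVP on geometries from B3LYP-D3(BJ)/def2-SVP in the gas phase, and a barrier is counted from the separated molecules. Each member's transition state is the exo one; the endo paths are not compared here. The blind forecast that the nitro member would have the lower barrier holds: the barrier in electronic energy above the separated molecules at ωB97M-V/def2-TZVP//B3LYP-D3(BJ)/def2-SVP in the gas phase for the nitro member, -2.3 kcal/mol, is lower than that for the cyclopropyl member, 2.1 kcal/mol. On the size of the difference, the blind forecast of 10.0 kcal/mol for the gap by which the nitro member would lie below the other, both barriers taken in electronic energy above the separated molecules at ωB97M-V/def2-TZVP//B3LYP-D3(BJ)/def2-SVP in the gas phase, came out 5.6 kcal/mol too large. In the calculation, the barrier in electronic energy above the separated molecules at ωB97M-V/def2-TZVP//B3LYP-D3(BJ)/def2-SVP in the gas phase of the nitro member lies 4.4 kcal/mol below that of the cyclopropyl member.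

Now look at each transition state, bond by bond. The varied group stands on C9. Start with the new bond at that carbon. C8-C9 at the transition state of the nitro member, 2.52 Å, is longer than that bond at the transition state of the cyclopropyl member, 2.30 Å. Then take the new bond at C4, the carbon that carries only hydrogens. C6-C4 at the transition state of the nitro member, 2.39 Å, is shorter than that bond at the transition state of the cyclopropyl member, 2.47 Å. Next, compare the two new bonds inside each member. C8-C9 at the transition state of the nitro member, 2.52 Å, is longer than C6-C4, 2.39 Å, while C8-C9 at the transition state of the cyclopropyl member, 2.30 Å, is shorter than C6-C4, 2.47 Å. The transition state is early in both members. At the end of the step, the reaction energy in electronic energy between the separate, relaxed molecules of the two sides at ωB97M-V/def2-TZVP//B3LYP-D3(BJ)/def2-SVP in the gas phase for the cyclopropyl member, -65.2 kcal/mol, and that for the nitro member, -65.1 kcal/mol, are about the same.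

Now the charges on the reacting carbons. The charges are IAO charges and the bond orders are of Wiberg's kind, in the IAO basis, at B3LYP-D3(BJ)/def2-SVP. The two members are about the same in the charge on C6, the charge on C8 and the charge on C9, all at the transition state. Now C4, the partner of C6 in the new bond. The charge on C4 at the transition state of the cyclopropyl member, -0.31 e, is more negative than that at the transition state of the nitro member, -0.27 e. How does the charge on C4 go with the barrier in this pair?

In this pair the lower barrier in electronic energy above the separated molecules at ωB97M-V/def2-TZVP//B3LYP-D3(BJ)/def2-SVP in the gas phase goes with the less negative charge on C4 at the transition state.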